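The forecaster thought at once of a shift of a carbon group along a short chain. The structures show the ground for that. In the reactant `[H]/N=[C:1](/C)[CH:5](C)/[C:8](O)=[N:6]/C` the imine carbon C1 is bonded to C5, C5 is bonded to C8, and C8 carries a hydroxyl group and a double bond to N6. In the product `[H]/N=[C:1](/C)[N:6](C)/[C:8](O)=[CH:5]\C` C1 is bonded to N6. So C1-C5 breaks and N6-C1 forms, while C8-C5 rises to a double bond and N6-C8 drops to a single bond. The reacting atoms C1, C5, C8 and N6 close a ring of four atoms at the transition state.

What would such a ring cost? The forecaster reasoned that a thermal shift of this kind through a ring of four partial bonds should be disfavoured by its orbitals and by its tight geometry. It thought that the imine carbon could ease the passage somewhat by taking up electron density from N6 while the new bond grows. The forecaster judged that the hydroxyl group on C8 and the methyl group on N6 would help the forming bond. Even so, the forecaster concluded that the unfavourable geometry would decide the matter, and it expected a barrier above those of ordinary pericyclic steps.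

How would the saddle point look? The forecaster pictured both partial bonds as stretched and roughly matched, with the breaking bond expected to be the longer of the two. It reasoned that reactant and product should be of like stability, so the transition state was expected to be central.

Now to what has to be known, one item at a time. Is this saddle point a true one, and does the path pass through any stop? The optimised structure has a single imaginary frequency of 508i cm-1, and the path runs in one stage.

How close has the nitrogen come to the migrating carbon? The saddle point shows an N6-C1 distance of 1.60 Å at the transition state, to be set beside an N6-C1 distance of 1.40 Å at the product end of the path. On this forming bond, the blind forecast of 1.95 Å for N6-C1 at the transition state was 0.35 Å too long.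

How far has the old bond been pulled out? The reactant starts with a C1-C5 distance of 1.53 Å at the reactant end of the path, and the calculation finds a C1-C5 distance of 1.93 Å at the transition state. The forecast of 2.08 Å for C1-C5 was 0.15 Å too long, which counts as a hit.

Lengths alone do not say how much bonding is left, and a measure of bonding needs its definition: the charges are IAO charges and the bond orders are of Wiberg's kind, in the IAO basis, at B3LYP-D3(BJ)/def2-SVP. By that measure the structure carries a bond order of 0.71 for N6-C1 at the transition state and a bond order of 0.53 for C1-C5. The two bonds of the bridge are also worth a look, with a bond order of 1.11 for C8-C5 and a bond order of 1.50 for N6-C8. Where does the charge go? The migrating carbon goes from C1 with a charge of 0.20 e at the reactant end of the path to C1 with a charge of 0.26 e at the transition state. The carbon it leaves goes from C5 with a charge of -0.15 e at the reactant end of the path to C5 with a charge of -0.27 e at the transition state. The nitrogen it joins goes from N6 with a charge of -0.35 e at the reactant end of the path to N6 with a charge of -0.16 e at the transition state.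

How far along does all this place the saddle point? N6-C1 has covered 65% of the way to its product bond order, and C1-C5 has covered 46% of the way to its product bond order. On average the two forming and breaking bonds stand at 55% of their change in bond order. As to the position on the path, the blind forecast that the transition state would be central holds: this is a central transition state.

Which motion carries the molecule over the top? Of the stretching of the two forming and breaking bonds in the imaginary mode, C1-C5 makes up 79%.

The energies remain, and they need a convention: the level is ωB97M-V/def2-TZVP//B3LYP-D3(BJ)/def2-SVP in the gas phase and the energies are given in electronic energy, unless something else is named; a barrier is counted from the minimum at the reactant end of the path. Between its two ends the step has a reaction energy of 5.3 kcal/mol in electronic energy between the minima at the two ends of the path at ωB97M-V/def2-TZVP//B3LYP-D3(BJ)/def2-SVP in the gas phase. At this level and between these minima, the step is more uphill than the forecaster's guess of like stability implied. The height of the climb comes out as a 58.8 kcal/mol barrier in electronic energy above the minimum at the reactant end of the path at ωB97M-V/def2-TZVP//B3LYP-D3(BJ)/def2-SVP in the gas phase. For this last item, the blind forecast of 48.0 kcal/mol for the barrier in electronic energy above the minimum at the reactant end of the path at ωB97M-V/def2-TZVP//B3LYP-D3(BJ)/def2-SVP in the gas phase was 10.8 kcal/mol too low.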